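Bonds to make and break, by label, start from the step as drawn: `C[CH:3]=[N+:8]=[N-:6].C/[N:5]=[CH:9]/CC(F)(F)F>>C[C@@H:3]1[N:8]=[N:6][N:5](C)[C@H:9]1CC(F)(F)F`. As drawn, from left to right, this step is a 1,3-dipolar cycloaddition of a diazo compound to an imine. Notes for later: C3-C9 forms and N6-N5 forms, and these are the two new bonds on the product side. Nothing is lost outright: C3-N8 drops to a single bond, and C9-N5 drops to a single bond. The diazo partner is diazoethane. Its carbon, C3, carries a methyl group and one hydrogen and is drawn double to N8. N8 holds the formal plus charge, and the terminal N6, also drawn double to N8, holds the formal minus charge. The imine partner has a methyl group on N5, and N5 is drawn double to C9. C9 carries one hydrogen and a methylene that bears the trifluoromethyl group. The product side is one neutral molecule, a five-membered ring running C3, N8, N6, N5, C9, with a double bond between N8 and N6. N5 is a ring nitrogen with three single bonds, to N6, to C9 and to its methyl group. C3 and C9 are both drawn as stereocentres, each with one hydrogen, and they keep the methyl group and the fluorinated side chain respectively. Each reaction energy is taken between the separate, relaxed molecules of the two sides; the energies are electronic, in the gas phase; one set of geometries, optimised at B3LYP-D3(BJ)/def2-SVP, serves both levels. From B3LYP-D3(BJ)/def2-SVP to ωB97M-V/def2-TZVP this step's reaction energy goes from -29.8 kcal/mol to -31.7 kcal/mol: a shift of -1.9 kcal/mol. Within the class, over 68 counted steps, the median shift is -2.1 kcal/mol and eight of ten fall between -3.3 kcal/mol and -1.1 kcal/mol; this step is among those counted and lies inside that span. For a further step in this class, take 2.1 kcal/mol off the value at B3LYP-D3(BJ)/def2-SVP, and the result estimates its reaction energy at ωB97M-V/def2-TZVP, usually to within 1.2 kcal/mol, as far as that span reaches from the median; that margin is on the change of level alone. Worked on this step, -29.8 kcal/mol less 2.1 kcal/mol makes -31.9 kcal/mol, where ωB97M-V/def2-TZVP gives -31.7 kcal/mol; the difference, 0.2 kcal/mol, is inside the margin.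

How often such an estimate holds was counted on some computed cases of the class; for further cases it may hold less often.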